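`N/[C:7](O)=[C:2](\N)C[C:6](=O)[NH2:4]`

Notes on the bonds to be made and broken among C2, C6, C7 and N4 in `N/[C:7](O)=[C:2](\N)C[C:6](=O)[NH2:4]>>N[C:7](O)([C:2]1(N)C[C:6]1=O)[NH2:4]`.

The steps of one class all share one pattern of changing bonds between the same elements; in this step a carbon-carbon bond forms, a carbon-nitrogen bond forms, a carbon-nitrogen bond breaks and a carbon-carbon double bond becomes a single bond; the members are steps that start from one molecule, taken from two public data sets and computed anew. In the steps of one class the same bonds change and the same ones share an atom; the members have at most 10 non-hydrogen atoms.

C6-N4 breaks, C7-N4 forms, C6-C2 forms, and C7-C2 drops to a single bond. The reactant is an open-chain amide: C6 carries the carbonyl oxygen and the amino nitrogen N4, and a methylene carbon joins C6 to C2. C2 is one end of the carbon-carbon double bond C7-C2 and bears an amino group. C7, the other end of that double bond, bears a hydroxyl group and an amino group of its own. N4 has C6 as its only neighbour among the heavy atoms. Both structures are neutral as drawn, and one molecule gives one molecule. At the saddle point the reacting atoms C2, C6, C7 and N4 form a ring of four atoms.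

The product is a cyclopropanone: the new C6-C2 bond closes a three-membered ring of C2, C6 and the methylene carbon, and C6 is now the ring's ketone carbon, with no nitrogen on it. C2 now bears C7 and its amino group outside the ring. C7 is now a saturated carbon with one hydroxyl group and two amino groups, and N4 is one of those two.

Gas phase, electronic energies, barriers from the minimum at the reactant end of the path; the geometries come from B3LYP-D3(BJ)/def2-SVP. The barrier of this step: 64.8 kcal/mol at B3LYP-D3(BJ)/def2-SVP; 62.8 kcal/mol at ωB97M-V/def2-TZVP; the move, -2.0 kcal/mol. The class's own record, 182 steps computed alike: a median move of -1.7 kcal/mol, eight of ten from -3.8 kcal/mol to +2.4 kcal/mol: this step lies inside that span. A median move of -1.7 kcal/mol is less than the scatter around it: the allowance counts for more than the median; for a next step computed alike expect the barrier at ωB97M-V/def2-TZVP within 4.1 kcal/mol of its barrier at B3LYP-D3(BJ)/def2-SVP plus the class's median: it held in eight of ten or more of these steps. With nothing added this step's barrier at B3LYP-D3(BJ)/def2-SVP lies 2.0 kcal/mol from the one at ωB97M-V/def2-TZVP; the class's median brings it to 63.1 kcal/mol, which is 0.3 kcal/mol off: within the allowance. This step is one of the 182 steps counted.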